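Let us look at what sits around the reacting atoms in `COCc1cccc[n:2]1.C/C=C/[CH2:5][Cl:1]>>C/C=C/[CH2:5][n+:2]1ccccc1COC.[Cl-:1]`. On the left, N2 is the nitrogen of a six-membered ring, and the ring carbon next to it carries a methoxymethyl group. The second partner has C5 as a methylene group that bears Cl1, and on its other side C5 is joined to a carbon-carbon double bond, trans, with a methyl group at the remote end. On the right, we read a new bond N2-C5, while C5-Cl1 breaks, which leaves a positively charged ring nitrogen and a free chloride ion.

As drawn, from left to right, this step is a Menshutkin-type alkylation of an azine at nitrogen by an alkyl halide.

What would one look for before any energy? The forecaster reasoned that partial positive charge developing at C5 would spread into the adjacent double bond. That should bring the barrier below that of a saturated primary chloride. It expected the methoxymethyl group next to N2 to raise the barrier somewhat. Electronically that group should leave the nitrogen a typical pyridine nucleophile. The allylic gain and this penalty should then pull against each other in the barrier.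

The step also turns two neutral partners into a cation and an anion. The forecaster reasoned that the surrounding medium would stabilise those ions well. The strong new carbon-nitrogen bond should make up for the lost carbon-chlorine bond. The forecaster expected a step that ends downhill of the reactants.

So we have two quantities to settle: the height of the barrier and the energy at the end of the step. How high is the saddle point? What follows is electronic energy at ωB97M-V/def2-TZVP on geometries from B3LYP-D3(BJ)/ma-def2-SVP (with p functions on hydrogen) in a conductor-like polarizable continuum model of acetonitrile wherever nothing else is named, with each barrier counted from the separated molecules; the geometries were optimised in that medium too. The calculation gives a 17.4 kcal/mol barrier in electronic energy above the separated molecules at ωB97M-V/def2-TZVP//B3LYP-D3(BJ)/ma-def2-SVP (with p functions on hydrogen) in a conductor-like polarizable continuum model of acetonitrile. The blind forecast of 20.0 kcal/mol for the barrier in electronic energy above the separated molecules at ωB97M-V/def2-TZVP//B3LYP-D3(BJ)/ma-def2-SVP (with p functions on hydrogen) in a conductor-like polarizable continuum model of acetonitrile came out 2.6 kcal/mol too high.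

The same saddle point carries other numbers, and we go through them one kind of energy at a time. With zero-point energy counted in, we write a 17.5 kcal/mol barrier in electronic energy with zero-point energy above the separated molecules at ωB97M-V/def2-TZVP//B3LYP-D3(BJ)/ma-def2-SVP (with p functions on hydrogen) in a conductor-like polarizable continuum model of acetonitrile. Enthalpy brings us to a 17.9 kcal/mol barrier in enthalpy above the separated molecules at ωB97M-V/def2-TZVP//B3LYP-D3(BJ)/ma-def2-SVP (with p functions on hydrogen) in a conductor-like polarizable continuum model of acetonitrile. The free energy of activation is the difference in free energy between the saddle point and the starting molecules, the quantity that enters the rate constant. In the harmonic treatment, we arrive at a 27.1 kcal/mol barrier in free energy (harmonic, 1 atm) above the separated molecules at ωB97M-V/def2-TZVP//B3LYP-D3(BJ)/ma-def2-SVP (with p functions on hydrogen) in a conductor-like polarizable continuum model of acetonitrile. Treating the low modes after Grimme, we write a 29.5 kcal/mol barrier in free energy (low modes after Grimme, 1 atm) above the separated molecules at ωB97M-V/def2-TZVP//B3LYP-D3(BJ)/ma-def2-SVP (with p functions on hydrogen) in a conductor-like polarizable continuum model of acetonitrile. Changing the standard state, the harmonic treatment gives a 25.2 kcal/mol barrier in free energy (harmonic, 1 M) above the separated molecules at ωB97M-V/def2-TZVP//B3LYP-D3(BJ)/ma-def2-SVP (with p functions on hydrogen) in a conductor-like polarizable continuum model of acetonitrile. With the low modes after Grimme on that same standard state, the board shows a 27.6 kcal/mol barrier in free energy (low modes after Grimme, 1 M) above the separated molecules at ωB97M-V/def2-TZVP//B3LYP-D3(BJ)/ma-def2-SVP (with p functions on hydrogen) in a conductor-like polarizable continuum model of acetonitrile.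

We keep the geometries now and change only the level. The barrier in electronic energy above the separated molecules in a conductor-like polarizable continuum model of acetonitrile, always with the saddle point and the minima on both sides as optimised at B3LYP-D3(BJ)/ma-def2-SVP (with p functions on hydrogen), comes to 7.3 kcal/mol at B3LYP-D3(BJ)/ma-def2-SVP (with p functions on hydrogen), 10.5 kcal/mol at B3LYP-D3(BJ)/def2-TZVP, 19.1 kcal/mol at M06-2X/def2-TZVP and 17.4 kcal/mol at ωB97M-V/def2-TZVP.

The medium comes last among the things we vary. Going from the gas phase to a conductor-like polarizable continuum model of dichloromethane at B3LYP-D3(BJ)/ma-def2-SVP (with p functions on hydrogen), both on the geometries optimised in a conductor-like polarizable continuum model of acetonitrile, in electronic energy, lowers the barrier, counted from the separated molecules, by 10.1 kcal/mol. Going from the gas phase to a conductor-like polarizable continuum model of acetonitrile at B3LYP-D3(BJ)/ma-def2-SVP (with p functions on hydrogen), both on the geometries optimised in a conductor-like polarizable continuum model of acetonitrile, in electronic energy, lowers the barrier, counted from the separated molecules, by 11.5 kcal/mol. Likewise, going from the gas phase to a conductor-like polarizable continuum model of water at B3LYP-D3(BJ)/ma-def2-SVP (with p functions on hydrogen), both on the geometries optimised in a conductor-like polarizable continuum model of acetonitrile, in electronic energy, lowers the barrier, counted from the separated molecules, by 11.7 kcal/mol.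

Where does the step lead? The path ends at a -17.6 kcal/mol reaction energy in electronic energy between the minima at the two ends of the path at B3LYP-D3(BJ)/ma-def2-SVP (with p functions on hydrogen) in a conductor-like polarizable continuum model of acetonitrile. The same ends come to a -11.5 kcal/mol reaction energy in electronic energy between the minima at the two ends of the path at ωB97M-V/def2-TZVP//B3LYP-D3(BJ)/ma-def2-SVP (with p functions on hydrogen) in a conductor-like polarizable continuum model of acetonitrile. The two sides stand at a -9.9 kcal/mol reaction energy in electronic energy between the separate, relaxed molecules of the two sides at ωB97M-V/def2-TZVP//B3LYP-D3(BJ)/ma-def2-SVP (with p functions on hydrogen) in a conductor-like polarizable continuum model of acetonitrile. The blind forecast of -5.0 kcal/mol for the reaction energy in electronic energy between the separate, relaxed molecules of the two sides at ωB97M-V/def2-TZVP//B3LYP-D3(BJ)/ma-def2-SVP (with p functions on hydrogen) in a conductor-like polarizable continuum model of acetonitrile came out 4.9 kcal/mol too high.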